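On seeing `C[C:7]1=[CH:10][CH2:8][C:3](Cc2ccccc2)=[CH:4][CH2:1]1>>C[c:7]1[cH:10][cH:8][c:3](Cc2ccccc2)[cH:4][cH:1]1.[H][H]`, the forecaster pictured H1 and H8 leaving the ring as one molecule. It reasoned that both carbon-hydrogen bonds would break in the same motion that would make the new bond, with no intermediate on the way.

The step drawn here, read from left to right, is a loss of dihydrogen from a cyclohexa-1,4-diene to an arene.

The drawing itself is easy to read. The reactant ring has six carbons. C1 carries H1, C8 carries H8, and these two carbons lie opposite each other in the ring. The ring double bonds are drawn between C7 and C10 and between C3 and C4. C7 bears the methyl group, and C3 bears the benzyl group, whose own benzene ring stands apart from the reacting ring. On the right-hand side the six ring carbons belong to an arene and the two hydrogens have left as dihydrogen. In the drawing H8-C8 and C1-H1 break, and H8-H1 forms.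

The forecaster reasoned that the two hydrogens would have to come close to each other across the ring. It pictured the ring puckering and the carbon-hydrogen bonds stretching considerably before the new bond gained much strength. The forecaster concluded that this stretching would fix the height of the barrier, even with an arene forming at the end. It judged that the methyl and benzyl groups would change that height very little, on carbons that take no part in the σ-bond changes. At the transition state the forecaster expected strongly stretched carbon-hydrogen bonds, and it expected the forming bond to stay somewhat longer than in free dihydrogen. The forecaster concluded that bond breaking and bond making would be comparably advanced; it judged the transition state central.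

Now to the saddle point itself. The calculation locates one with a single imaginary frequency of 1432i cm-1, and the path has a single stage. The motion across it is shared out among the three reacting bonds: H8-H1 makes up 48% of the stretching of the three forming and breaking bonds in the imaginary mode, while H8-C8 makes up 26% of the stretching of the three forming and breaking bonds in the imaginary mode and C1-H1 makes up 26% of the stretching of the three forming and breaking bonds in the imaginary mode.

Start with the two bonds that break. The path opens with H8-C8 at 1.11 Å at the reactant end of the path and C1-H1 at 1.11 Å. The optimised saddle point has H8-C8 at 1.50 Å at the transition state. The forecast of 1.44 Å for H8-C8 was 0.06 Å too short, which counts as a hit. On the opposite side of the ring stands C1-H1 at 1.50 Å, and H8-C8 at the transition state, 1.50 Å, and C1-H1, 1.50 Å, are about the same.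

Then the bond being made, between two atoms that started on opposite sides of the ring. Here the transition state has H8-H1 at 1.04 Å at the transition state. The forecast of 0.98 Å for H8-H1 was 0.06 Å too short, which counts as a hit. The finished molecule of dihydrogen has H8-H1 at 0.76 Å at the product end of the path.

Lengths are one measure, and electrons are another. To see how far each bond has moved, note that by bond order is meant the Wiberg bond order in the IAO basis, by charge the IAO charge, at B3LYP-D3(BJ)/def2-SVP. Take the pair on one side of the ring to begin with, the hydrogen and the carbon that holds it. The path opens with a charge of 0.14 e on H8 at the reactant end of the path and a charge of -0.25 e on C8. The saddle point has a charge of 0.03 e on H8 at the transition state and a charge of -0.16 e on C8. The pair on the opposite side opens with a charge of 0.13 e on H1 at the reactant end of the path and a charge of -0.24 e on C1, and the saddle point has a charge of 0.03 e on H1 at the transition state and a charge of -0.16 e on C1.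

Next, the reacting bonds themselves. The computed transition state carries a bond order of 0.43 for H8-H1, a bond order of 0.46 for H8-C8 and a bond order of 0.46 for C1-H1. The ring is changing in the same step. Beside C8 it has a bond order of 1.20 for C8-C10 and a bond order of 1.17 for C8-C3. Beside C1 it has a bond order of 1.17 for C7-C1 and a bond order of 1.19 for C1-C4. The two ring bonds drawn double in the reactant stand at a bond order of 1.66 for C10-C7 and a bond order of 1.67 for C4-C3.

How far has each reacting bond come? H8-H1 has covered 42% of the way to its product bond order, H8-C8 has covered 50% of the way to its product bond order, and C1-H1 has covered 50% of the way to its product bond order. For the two bonds that break, at the transition state, C1-H1 and H8-C8 are about equally far along, and along the path C1-H1 and H8-C8 change together. The calculation assigns a synchronicity of 0.95 at the transition state. On average the three forming and breaking bonds stand at 48% of their change in bond order at the transition state. The blind forecast that the transition state would be central holds: the transition state is central.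

What does all of this cost? For the energies, barriers are counted from the reactant at its lowest located minimum; unless something else is named they are given in electronic energy, in the gas phase, at ωB97M-V/def2-TZVP//B3LYP-D3(BJ)/def2-SVP. The balance of the step is a reaction energy in electronic energy between the separate, relaxed molecules of the two sides at ωB97M-V/def2-TZVP//B3LYP-D3(BJ)/def2-SVP in the gas phase that comes to 3.8 kcal/mol.

The surroundings come next, treated as continuum media. Going from the gas phase to the SMD (solvation model based on density) continuum model of acetonitrile at B3LYP-D3(BJ)/def2-SVP, in electronic energy, moves the barrier, counted from the reactant at its lowest located minimum, by 0.3 kcal/mol, which counts as about the same. Going from the gas phase to the SMD (solvation model based on density) continuum model of toluene at B3LYP-D3(BJ)/def2-SVP, in electronic energy, moves the barrier, counted from the reactant at its lowest located minimum, by 0.0 kcal/mol, which counts as about the same.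

The climb itself is the number a chemist wants from all this. On the geometries optimised at B3LYP-D3(BJ)/def2-SVP, the saddle point's and those of the minima on both sides, the barrier in electronic energy above the reactant at its lowest located minimum in the gas phase comes to 47.2 kcal/mol at B3LYP-D3(BJ)/def2-SVP, 47.7 kcal/mol at B3LYP-D3(BJ)/def2-TZVP, 52.3 kcal/mol at ωB97X-D/def2-SVP, 52.6 kcal/mol at ωB97X-D/def2-TZVP and 51.0 kcal/mol at ωB97M-V/def2-TZVP. The blind forecast of 42.0 kcal/mol for the barrier in electronic energy above the reactant at its lowest located minimum at ωB97M-V/def2-TZVP//B3LYP-D3(BJ)/def2-SVP in the gas phase was 9.0 kcal/mol too low.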